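Which groups sit on the reacting atoms of `C[C:5](O)=[O:3].[H]/[N:8]=[CH:7]\N>>C[C@:5]1(O)[O:3][C@H:7](N)[NH:8]1`? The first molecule is acetic acid, a carboxylic acid: C5 carries a methyl group and a hydroxyl group and is double-bonded to O3, and O3 bears nothing else. The second is formamidine, an amidine with one carbon: C7 carries a hydrogen and an amino group and is double-bonded to N8, and N8 carries one hydrogen. Neither molecule has a formal charge as drawn.

The steps of one class all share one pattern of changing bonds between the same elements; in this step a carbon-nitrogen bond forms, a carbon-oxygen bond forms, a carbon-nitrogen double bond becomes a single bond and a carbon-oxygen double bond becomes a single bond; the members are steps that start from two molecules, taken from a public data set and computed anew. In the steps of one class the same bonds change and the same ones share an atom; the members have at most 9 non-hydrogen atoms.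

Which bonds change between these labelled atoms? Two bonds form between the molecules. C5-N8 joins the acid carbon to the doubly bonded nitrogen of formamidine, and O3-C7 joins the doubly bonded oxygen of the acid to the amidine carbon. Within the molecules, C5-O3 drops to a single bond and C7-N8 drops to a single bond.

What is new in the product? In `C[C@@:5]1(O)[NH:8][C@@H:7](N)[O:3]1` a ring closes through C5, O3, C7 and N8. C5 now bears the methyl and hydroxyl groups inside that ring, C7 bears the amino group and its hydrogen, and N8 keeps one hydrogen. C5 and C7 are drawn as stereocentres.

Barriers from the separated molecules, in electronic energy, in the gas phase, on geometries optimised at B3LYP-D3(BJ)/def2-SVP.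

At M06-2X/def2-TZVP this step's barrier is 37.5 kcal/mol, at ωB97M-V/def2-TZVP 36.0 kcal/mol: a move by -1.5 kcal/mol. The 88 steps of its class computed alike show -1.5 kcal/mol in the median for that change, eight of ten between -2.3 kcal/mol and -0.9 kcal/mol: this step lies inside that span. A next step of this class computed alike: its barrier at M06-2X/def2-TZVP plus the class's median, give or take 0.8 kcal/mol, is what to expect at ωB97M-V/def2-TZVP: it held in eight of ten or more of these steps. Left as it stands, this step's 37.5 kcal/mol at M06-2X/def2-TZVP lies 1.5 kcal/mol from its barrier at ωB97M-V/def2-TZVP; once the median is added the distance is 0.0 kcal/mol (the sum: 36.0 kcal/mol): within the allowance. This step is one of the 88 steps counted.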